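`C[Si](C)(C)O[C:5](/[CH:7]=[CH:6]\[CH:2]=[CH2:3])=[CH2:8]>>C[Si](C)(C)O[C:5]1=[CH:7][CH:6]=[CH:2][CH2:3][CH2:8]1`

`FC(F)(F)[C:5](/[CH:7]=[CH:6]\[CH:2]=[CH2:3])=[CH2:8]>>FC(F)(F)[C:5]1=[CH:7][CH:6]=[CH:2][CH2:3][CH2:8]1`

The two reactions drawn here belong to one class: read from left to right, each is a 6 pi electrocyclic ring closure.

One thing differs between the two drawings: the group on C5. In the trimethylsiloxy member it is a trimethylsiloxy group, bonded to C5 through its oxygen; in the trifluoromethyl member it is a trifluoromethyl group, bonded to C5 through its carbon. The rest is common to both reactants: an open chain of six carbons, C3, C2, C6, C7, C5, C8, a triene with double bonds at C3-C2, C6-C7 and C5-C8 and single bonds at C2-C6 and C7-C5. The C6-C7 double bond is drawn cis, with C2 and C5 on one side of it. The two methylene ends, C3 and C8, are the atoms that join: C3-C8 forms, and no bond breaks. In the same step C3-C2, C6-C7 and C5-C8 each drop to a single bond, and C2-C6 and C7-C5 each rise to a double bond. The group's carbon, C5, forms no new bond to another atom, but it is bonded directly to C8, one end of the new bond. Each product is a cyclohexadiene, a six-membered carbon ring with two double bonds, and the group stays on a ring carbon of one of them.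

All barriers here are electronic energies from one level, B3LYP-D3(BJ)/def2-SVP; gaps of 1.0 kcal/mol or less are left uncalled; either member's barrier starts from the reactant at its lowest located minimum; no structure is optimised anew in the solvent model: the geometries are the gas-phase ones.

The barriers in the gas phase are 28.5 kcal/mol for the trimethylsiloxy member and 24.0 kcal/mol for the trifluoromethyl member: the trifluoromethyl member has the lower barrier, by 4.5 kcal/mol.

The trimethylsiloxy member's barrier stands at 28.4 kcal/mol and the trifluoromethyl member's at 23.7 kcal/mol in a conductor-like polarizable continuum model of toluene: the two lie 4.7 kcal/mol apart, and the trifluoromethyl member has the lower barrier.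

Set against the gas phase, the conductor-like model of toluene moves the trimethylsiloxy member's barrier by -0.1 kcal/mol and the trifluoromethyl member's by -0.3 kcal/mol; taken as the trifluoromethyl member's barrier less the trimethylsiloxy member's, the gap is -4.5 kcal/mol in the gas phase and -4.7 kcal/mol in the conductor-like model of toluene, a move of 0.2 kcal/mol.

Over 108 counted pairs, made of 88 reactions of this class, a gap moves by 0.1 kcal/mol in the median where a barrier moves by 0.1 kcal/mol (sizes alone), and by 0.3 kcal/mol or less in eight pairs of ten; among the 74 pairs with a called gap in the gas phase the order is the same in the conductor-like model of toluene for 70, the other way round for none and too close to call for 4; this pair is one of those counted.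

As for a further pair of this class, the gap in the gas phase stands for the gap in the conductor-like model of toluene, give or take 0.3 kcal/mol in eight cases of ten; a barrier by itself moves by 0.1 kcal/mol in the median, no further than a gap (0.1 kcal/mol); what is counted is what the change of medium does to a pair's gap, not the error of the continuum model.

Worked on this pair: a move of 0.2 kcal/mol, within the allowance of 0.3 kcal/mol; and the order stands: the lower barrier is the trifluoromethyl member's in the gas phase and in the conductor-like model of toluene.

How often such an estimate holds was counted on some computed cases of the class; for further cases it may hold less often.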